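`C/[C:8](C1CC1)=[S+:7]\[O-:1].c1coc([C:9]#[CH:2])n1`

Notes to self, on this one reaction. The ring of five atoms in which the bonds change runs C8, S7, O1, C2, C9 and back to C8. Three of those atoms come from one molecule, `C/[C:8](C1CC1)=[S+:7]\[O-:1]`, and two come from the other, `c1coc([C:9]#[CH:2])n1`.

Start with the sulfur molecule. C8 carries a methyl group and a cyclopropyl group and has no hydrogen; as drawn, it is double-bonded to S7. S7 bears the formal positive charge. O1 is bonded to S7 alone and bears the formal negative charge. Across the C8-S7 double bond, the methyl group stands cis to O1 and the cyclopropyl group stands trans to it.

Now the other molecule. C9 and C2 share a terminal triple bond. C2 carries the one hydrogen, and C9 carries an oxazole ring, attached through the ring carbon that lies between the ring oxygen and the ring nitrogen. That ring has five members, and none of its atoms is labelled as reacting.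

At the reacting atoms, C8-C9 forms, joining the carbon with the methyl and cyclopropyl groups to the carbon with the oxazole. O1-C2 forms, joining the oxygen to the hydrogen-bearing end of the triple bond. C8-S7 drops to a single bond, and C9-C2 drops to a double bond.

The product is `C[C@@:8]1(C2CC2)[S:7][O:1][CH:2]=[C:9]1c1ncco1`, a neutral five-membered ring with both formal charges gone. Going round it: S7 sits between C8 and O1, and O1 is attached to C2, which keeps its hydrogen. C9 holds the oxazole and stands next to C8. The methyl and cyclopropyl groups both stay on C8, which is now a saturated ring carbon and is drawn as a stereocentre.

33 reactions that we have computed ourselves make up a card of this reaction's class: each, as drawn, a 1,3-dipolar cycloaddition of a sulfine (a thiocarbonyl oxide) to an alkyne, each with a path that joins its two ends; all of them are computed here along the path that bonds the substituted carbon of the alkyne to the carbon end of the dipole, and vary in the group trans to the oxygen on the thiocarbonyl S-oxide's methyl-bearing carbon and in the group on the triple bond. A barrier counts from the separated molecules; all energies are electronic, at ωB97M-V/def2-TZVP//B3LYP-D3(BJ)/def2-SVP in the gas phase. From 17.0 kcal/mol to 23.7 kcal/mol run the middle eight tenths of the card's barriers; the median of all is 19.5 kcal/mol. As an estimate for a member left out, the median of the others has a mean absolute error of 1.9 kcal/mol; for 64% of the members it lies within two kcal/mol. Made without this reaction, the estimate is 19.5 kcal/mol. The barrier from the calculation itself is 19.5 kcal/mol. Among the card's barriers this one lies inside the span that holds eight of ten. The estimate came out exactly right, to the tenth; the card's mean error is 1.9 kcal/mol. At the saddle point, for C8-C9 eight of ten of the card's reactions have 2.32 Å to 2.54 Å, the card estimates 2.41 Å, and the calculation gives 2.59 Å; for O1-C2 eight of ten of the card's reactions have 1.90 Å to 2.04 Å, the card estimates 1.98 Å, and the calculation gives 1.82 Å. Judged by how far the bond changes have come, the transition state is early.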